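Start with the drawing, and trust nothing else yet: `N#C[C:7](=[CH2:9])[CH-:6][N+:1]#[C:3]c1ccccc1>>N#C[C:7]1=[CH:6][N:1]=[C:3](c2ccccc2)[CH2:9]1`. C3 carries the phenyl ring and is triple-bonded to the positively charged N1. C6 bears the formal negative charge and links N1 to C7. C7 carries the cyano group and, through a double bond, the methylene end C9. As drawn, from left to right, this step is a 1,5-electrocyclisation of a C-vinyl nitrile ylide.

The product, `N#C[C:7]1=[CH:6][N:1]=[C:3](c2ccccc2)[CH2:9]1`, is a five-membered ring. One bond forms as drawn: C3-C9 closes the ring. C7-C9 drops to a single bond and C6-C7 rises to a double bond, while C3-N1 is drawn triple on the left and double on the right. What has to be known? How close are C3 and C9 at the saddle point, how far has their bond come, and what has happened to its neighbours?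

The bond orders are of Wiberg's kind, in the IAO basis and the charges are IAO charges, at B3LYP-D3(BJ)/def2-SVP. The optimised saddle point has a C3-C9 distance of 2.46 Å at the transition state, on the way to a C3-C9 distance of 1.51 Å at the product end of the path. In the calculation, C3-C9 has covered 24% of the way to its product bond order at the transition state. The saddle point is early. And the neighbours? The saddle point shows a C7-C9 bond order of 1.50 at the transition state and a C6-C7 bond order of 1.27. The bonds to N1 show a C3-N1 bond order of 1.87 and a C6-N1 bond order of 1.41.

Do the two closing ends differ in charge? The calculation has C3 with a charge of -0.02 e at the reactant end of the path and C9 with a charge of -0.29 e. Along the path come C3 with a charge of 0.05 e at the transition state and C9 with a charge of -0.31 e.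

Does anything interrupt the path? The path has a single stage. What does the closure cost? Energies are given in electronic energy at B3LYP-D3(BJ)/def2-TZVP//B3LYP-D3(BJ)/def2-SVP in the gas phase and a barrier is counted from the reactant at its lowest located minimum, unless something else is named. The climb comes out as a 10.1 kcal/mol barrier at B3LYP-D3(BJ)/def2-TZVP//B3LYP-D3(BJ)/def2-SVP in the gas phase, in electronic energy, above the reactant at its lowest located minimum. Where does the step end? It closes with a reaction energy of -44.6 kcal/mol at B3LYP-D3(BJ)/def2-TZVP//B3LYP-D3(BJ)/def2-SVP in the gas phase, in electronic energy, between the reactant and the product, each at its lowest located minimum. This step's reaction energy is better taken from ωB97M-V/def2-TZVP, which on the same geometries gives -53.2 kcal/mol.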